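Seeing `C[C:4](C)=[S+:3][O-:5].Fc1c(F)c(F)c([C:6]#[CH:7])c(F)c1F>>C[C:4]1(C)[S:3][O:5][CH:7]=[C:6]1c1c(F)c(F)c(F)c(F)c1F`, the forecaster thought at once of the two carbon centres that would have to meet, C4 with its two methyl groups and C6 with its pentafluorophenyl ring.

As drawn, from left to right, this step is a 1,3-dipolar cycloaddition of a sulfine (a thiocarbonyl oxide) to an alkyne.

Partner A is `C[C:4](C)=[S+:3][O-:5]`, which bears S3, C4 and O5, and partner B is `[CH:7]#[C:6]c1c(F)c(F)c(F)c(F)c1F`, which bears C6 and C7. What must change can be read from the drawing. Two bonds form, C4-C6 and O5-C7, and they close a five-membered ring of S3, C4, C6, C7 and O5. C4-S3 drops to a single bond, and C6-C7 drops to a double bond. C7 carries only a hydrogen.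

How long would the two forming bonds be at the transition state? The forecaster reasoned that C4-C6 would be slow to form between two such heavily substituted centres. It thought that the small oxygen could approach the open terminal carbon C7 more readily. The forecaster concluded that O5-C7 should be noticeably shorter than C4-C6 at the transition state, and it put a figure on each.

How high would the barrier be? The forecaster judged that a sulfine would be only a moderate dipole. It reasoned that the linear alkyne would have to bend, and it expected the two substituted centres to cost something too. From these costs it guessed a single figure for the climb.

Where on the path would the transition state lie? The forecaster reasoned that two sigma bonds in place of two pi bonds would make the step strongly exothermic, so it expected a transition state that should not be late. It pictured the forming bonds still long and the alkyne already bent, and it concluded that the transition state would be central.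

What does the calculation find for the two forming bonds? The optimised structure has a C4-C6 distance of 2.48 Å at the transition state. The forecast of 2.30 Å for C4-C6 was 0.18 Å too short. The ring closes with a C4-C6 distance of 1.53 Å at the product end of the path. The oxygen end shows an O5-C7 distance of 1.89 Å at the transition state. The forecast of 2.10 Å for O5-C7 was 0.21 Å too long. The finished ring has an O5-C7 distance of 1.35 Å at the product end of the path.

How high is the climb? What follows is electronic energy at ωB97M-V/def2-TZVP on geometries from B3LYP-D3(BJ)/def2-SVP in the gas phase wherever nothing else is named, with each barrier counted from the separated molecules. From one end of the step to the other, the calculation has a -48.3 kcal/mol reaction energy in electronic energy between the separate, relaxed molecules of the two sides at ωB97M-V/def2-TZVP//B3LYP-D3(BJ)/def2-SVP in the gas phase. The climb can be split into the cost of distorting each partner and what the two win back from each other. The electronic distortion energy of partner A at B3LYP-D3(BJ)/def2-SVP in the gas phase, 13.9 kcal/mol, is larger than that of partner B, 10.7 kcal/mol. The 13.9 kcal/mol of electronic energy to distort partner A, the 10.7 kcal/mol of electronic energy to distort partner B and the electronic interaction energy of -14.1 kcal/mol between them add up to the barrier of 10.5 kcal/mol in electronic energy above the separated molecules at B3LYP-D3(BJ)/def2-SVP in the gas phase. The climb itself comes out as a barrier in electronic energy above the separated molecules at ωB97M-V/def2-TZVP//B3LYP-D3(BJ)/def2-SVP in the gas phase that comes to 21.9 kcal/mol. The blind forecast of 20.0 kcal/mol for the barrier in electronic energy above the separated molecules at ωB97M-V/def2-TZVP//B3LYP-D3(BJ)/def2-SVP in the gas phase was 1.9 kcal/mol too low, which counts as a hit.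

By bond order is meant the Wiberg bond order in the IAO basis, by charge the IAO charge, at B3LYP-D3(BJ)/def2-SVP. How far have the bonds come at the transition state? The bond order of O5-C7 at the transition state, 0.44, is larger than that of C4-C6, 0.23. The three other bonds of the forming ring stand beside them, with C4-S3 with a bond order of 1.35 at the transition state, C6-C7 with a bond order of 2.38 and S3-O5 with a bond order of 1.09.

The charges come next, and the calculation pairs O5 with a charge of -0.80 e at the reactant end of the path with O5 with a charge of -0.64 e at the transition state. At the other end of that contact it pairs C7 with a charge of -0.15 e at the reactant end of the path with C7 with a charge of -0.07 e at the transition state. Across the carbon-carbon contact it pairs C4 with a charge of -0.19 e at the reactant end of the path with C4 with a charge of -0.09 e at the transition state, and then C6 with a charge of -0.05 e at the reactant end of the path with C6 with a charge of -0.12 e at the transition state.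

What, then, is the look of the transition state? The path runs in one stage. Counted as progress, C4-C6 has made 24% of its change in bond order at the transition state, and O5-C7 has made 39% of its change in bond order. The two forming bonds have made 31% of their change in bond order on average. Alongside these figures stands a synchronicity of 0.76 at the transition state. On where the transition state lies, the blind forecast that the transition state would be central does not hold: the transition state is early.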